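A: What happens to the atoms on the way to this new ring, and how high is the barrier?

B: Start with the ring of atoms in which the bonds change, and with the step as drawn: `N#CC[N:8]=[N+:9]=[N-:1].Clc1ccccc1C[C:3]#[CH:4]>>N#CC[n:8]1[n:9][n:1][cH:4][c:3]1Cc1ccccc1Cl`. Five atoms make up that ring: N8, N9 and N1 from the azide chain, C3 and C4 from the alkyne. The step drawn here, read from left to right, is a 1,3-dipolar cycloaddition of an azide to an alkyne.

Now read the drawing atom by atom. N8 carries the cyanomethyl group, N9 stands in the middle of the azide chain, and N1 is its free end. C3 carries the methylene group with the chlorophenyl ring on it, and C4 is the alkyne carbon that bears a hydrogen. Two bonds form, N8-C3 and N1-C4. Each end of the azide chain meets one end of the alkyne, so the cyanomethyl group and the methylene group stand on neighbouring ring atoms in the product as drawn. N9 gets no new partner. N8-N9, N9-N1 and C3-C4 stay in place as ring bonds, and none of them breaks. On the left of the arrow, N9 carries a formal plus charge and N1 a formal minus charge; the ring on the right is drawn with neither. The cyano group and the chlorophenyl ring stand outside the ring and keep their bonds as drawn.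

The drawing says nothing about energies or distances, and for those we turn to the calculation. Unless something else is named, an energy here is an electronic energy at B3LYP-D3(BJ)/def2-SVP in the gas phase and a barrier is counted from the complex of the two partners. Bond orders are Wiberg bond orders in the IAO basis.

Take the two pairs of atoms that are to bond, N8 with C3 and N1 with C4: at 2% of the stretch of the path in which the bonds change, the electronic energy at B3LYP-D3(BJ)/def2-SVP in the gas phase is 13.4 kcal/mol above the complex of the two partners, with N8-C3 at 2.50 Å (bond order 0.07), N1-C4 at 2.49 Å (0.08).

Where does the transition state lie? The transition state comes at 28% of the stretch of the path in which the bonds change.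

How high is the barrier? The path carries a barrier that comes to 19.1 kcal/mol above the complex of the two partners, in electronic energy at B3LYP-D3(BJ)/def2-SVP in the gas phase, and beside it stands a barrier that comes to 23.4 kcal/mol above the complex of the two partners, in electronic energy at ωB97M-V/def2-TZVP//B3LYP-D3(BJ)/def2-SVP in the gas phase.

How far have the two forming bonds come at that transition state? At the transition state the two forming bonds stand, on average, at 21% of their change in bond order; under 40% counts as early and over 60% as late, so it is early; the per cent of the stretch measures something else, the place on the way.

The path has a single stage.

Return to the same pairs, N8 with C3 and N1 with C4, with the five atoms of the ring in view: at 97% of the stretch of the path in which the bonds change, the electronic energy at B3LYP-D3(BJ)/def2-SVP in the gas phase is 53.7 kcal/mol below the complex of the two partners, with N8-C3 at 1.46 Å (bond order 1.15), N1-C4 at 1.39 Å (1.28).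

From the point at 97% of that stretch the energy has 16.4 kcal/mol yet to fall to the minimum at the product end of the path. Over the whole path the calculation finds a -70.1 kcal/mol reaction energy between the minima at the two ends of the path, in electronic energy at B3LYP-D3(BJ)/def2-SVP in the gas phase.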